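`COC(=O)[C:8]1=[C:10](c2ccccn2)[N:7](C)[C:1](=[O:9])[C:2]1=[O:3]>>COC(=O)[C:8](/[C:10](c1ccccn1)=[N:7]/C)=[C:2]=[O:3].[C-:1]#[O+:9]`

`COC(=O)[C:8]1=[C:10](C(F)(F)F)[N:7](C)[C:1](=[O:9])[C:2]1=O>>COC(=O)[C:8](/[C:10](C(F)(F)F)=[N:7]/C)=[C:2]=O.[C-:1]#[O+:9]`

The two reactions shown share their class: either one, taken from left to right as drawn, is a loss of carbon monoxide from a pyrrole-2,3-dione to an imidoylketene.

Same in both, the 2-pyridyl member and the trifluoromethyl member: the left-hand side is one molecule, a five-membered ring of C8, C10, N7, C1 and C2, with a methyl group on N7, a methyl ester on C8, and a carbonyl oxygen on each of C1 and C2. The right-hand side is two molecules. One is carbon monoxide, made of C1 and O9. The other is an open chain: C8 carries the ester, C2 and its oxygen make the ketene end, and C10 is an imine carbon bonded to N7, which keeps its methyl group.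

Gone on the right-hand side: N7-C1 and C1-C2. Both are ring bonds, and the ring is gone with them. N7-C10 rises to a double bond. C2-C8 rises to a double bond. C8-C10 drops to a single bond. C1-O9 is drawn as a double bond on the left-hand side and as the triple bond of carbon monoxide on the right-hand side.

The one changed group is on C10: a pyridine ring, bonded through the carbon beside its nitrogen, in the 2-pyridyl member, and the trifluoromethyl group in the trifluoromethyl member. On the left-hand side, C10 is the ring atom between C8 and N7; on the right-hand side, it is the imine carbon of the chain. On both sides the group is bonded directly to C10, an atom whose bonds change.

Lower means further towards the negative; at 1.0 kcal/mol or less apart, two reaction energies are too close to call; the reaction energies compared are electronic ones, from the single level B3LYP-D3(BJ)/def2-SVP; either member's reaction energy is a difference between the separate, relaxed molecules of the two sides: right-hand side less left-hand side; reactants and products keep their gas-phase structures, and the solvent model is applied to these in a single-point calculation. In the gas phase, 41.6 kcal/mol is computed as the reaction energy of the 2-pyridyl member, 35.2 kcal/mol as that of the trifluoromethyl member, so that the trifluoromethyl member lies 6.4 kcal/mol lower. The 2-pyridyl member's reaction energy in a conductor-like polarizable continuum model of toluene amounts to 43.6 kcal/mol, the trifluoromethyl member's to 37.2 kcal/mol, so that the trifluoromethyl member lies 6.4 kcal/mol lower. The difference, the trifluoromethyl member's reaction energy less the 2-pyridyl member's, is itself a reaction energy: that of a formal exchange, the trifluoromethyl member's reaction run forwards and the 2-pyridyl member's run backwards. On going from the gas phase to the conductor-like model of toluene the reaction energy of the 2-pyridyl member shifts by +2.0 kcal/mol, the one of the trifluoromethyl member by +2.0 kcal/mol: the difference stays at -6.4 kcal/mol, the same to the tenth. The count for this class covers 202 pairs built from 139 reactions: a pair's difference changes by a median of 0.4 kcal/mol, against 2.3 kcal/mol for a reaction energy alone, both as sizes; in eight pairs out of ten the change is 0.8 kcal/mol or less; of 150 pairs with a lower member in the gas phase, that member is still the lower in the conductor-like model of toluene in 139, the other one in none, and the call is too close in 11; this pair is part of that count. For a pair of the class that was not counted, carry the difference in the gas phase over unchanged; eight times out of ten the difference in the conductor-like model of toluene lies within 0.8 kcal/mol of that; in 139 of the 150 ranked pairs the lower member stays the same; single reaction energies are shifted at least twice as much, 2.3 kcal/mol against 0.4 kcal/mol in the median; the counts compare one setting with the other and give no verdict on the continuum model. The rule holds exactly here: the difference is the same to the tenth at both settings; the trifluoromethyl member stays the lower member, in the gas phase and in the conductor-like model of toluene.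

How often such an estimate holds was counted on some computed cases of the class; for further cases it may hold less often.

The gas-phase reaction energies are better taken from ωB97M-V/def2-TZVP, which on the same geometries gives +30.1 kcal/mol for the 2-pyridyl member and +24.4 kcal/mol for the trifluoromethyl member.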